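`c1coc(/[CH:3]=[CH:8]/[CH:1]=[CH2:5])c1.FC(F)[CH:4]=[O:2]>>FC(F)[C@H:4]1[C@H:3](c2ccco2)[CH:8]=[CH:1][CH2:5][O:2]1`

`O=[N+]([O-])/[CH:3]=[CH:8]/[CH:1]=[CH2:5].FC(F)[CH:4]=[O:2]>>O=[N+]([O-])[C@H:3]1[CH:8]=[CH:1][CH2:5][O:2][C@@H:4]1C(F)F`

Taken from left to right as drawn, each of the two reactions is a hetero-Diels-Alder reaction of a diene with a heterodienophile.

The 2-furyl member and the nitro member share one partner on the left-hand side, the aldehyde with a difluoromethyl group on its carbonyl carbon C4 and with O2 as its oxygen. They also share one four-carbon chain, C3, C8, C1 and C5, with double bonds at C3-C8 and C1-C5 and a methylene end at C5. On the right-hand side of each stands one molecule, built on a six-membered ring of C4, C3, C8, C1, C5 and O2. Two bonds form there, C3-C4 and C5-O2. C3-C8, C1-C5 and the carbon-oxygen bond C4-O2 each drop to a single bond, and the three double bonds of the left-hand side are gone. C8-C1 rises to a double bond. The changed group is the one on C3: the 2-furyl member carries a 2-furyl ring there, bonded through a ring carbon, and the nitro member carries a nitro group, bonded through its nitrogen. On the left-hand side that group sits directly on C3, an end of the chain and one of the atoms whose bonds change. On the right-hand side it sits on the same atom, now a ring carbon bonded to C4 and C8.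

One definition serves both members: right-hand side less left-hand side, taken between the separate, relaxed molecules of the two sides; the structures of reactants and products were optimised once, at B3LYP-D3(BJ)/def2-SVP, and both levels use them; the reaction energies compared are electronic ones, for the gas phase; reaction energies are ranked with their signs, the more negative being the lower, and not ranked at 1.0 kcal/mol or less apart.

The reaction energies at B3LYP/def2-SVP are -17.7 kcal/mol (the 2-furyl member) and -24.0 kcal/mol (the nitro member): the nitro member is lower in reaction energy by 6.3 kcal/mol.

For the reaction energy at B3LYP-D3(BJ)/def2-SVP the calculation returns -25.4 kcal/mol for the 2-furyl member and -31.3 kcal/mol for the nitro member: a difference of 5.9 kcal/mol, and the nitro member lies lower.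

The difference, the nitro member's reaction energy less the 2-furyl member's, is what a formal exchange would cost or give: the nitro member's reaction forwards together with the 2-furyl member's backwards.

Between B3LYP/def2-SVP and B3LYP-D3(BJ)/def2-SVP the shifts in reaction energy are -7.7 kcal/mol for the 2-furyl member, -7.3 kcal/mol for the nitro member; that takes the difference from -6.3 kcal/mol to -5.9 kcal/mol: a change of 0.4 kcal/mol.

For 1,499 counted pairs from 1,358 reactions of the class, 0.4 kcal/mol is the median size of a difference's change, 6.8 kcal/mol that of a reaction energy's shift; in eight pairs out of ten the change is 1.3 kcal/mol or less; of 1,148 pairs with a lower member at B3LYP/def2-SVP, that member is still the lower at B3LYP-D3(BJ)/def2-SVP in 1,013, the other one in 6, and the call is too close in 129; this pair is one of the pairs counted for the class.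

Looking ahead to the next pair of this class, take the difference as it stands at B3LYP/def2-SVP and use that value at B3LYP-D3(BJ)/def2-SVP: eight pairs out of ten stay within 1.3 kcal/mol; the lower member stays the lower in 1,013 of 1,148 pairs that can be ranked; single reaction energies are shifted at least twice as much, 6.8 kcal/mol against 0.4 kcal/mol in the median; the counts compare one setting with the other and give no verdict on either level.

The rule, applied to this pair, misses by 0.4 kcal/mol, within the 1.3 kcal/mol allowed; the nitro member stays the lower member, at B3LYP/def2-SVP and at B3LYP-D3(BJ)/def2-SVP.

How often such an estimate holds was counted on some computed cases of the class; for further cases it may hold less often.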